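In `COC(=O)C[N+:4](=[CH2:3])[O-:5].COC[C:7]#[N:1]>>COC[C:7]1=[N:1][CH2:3][N:4](CC(=O)OC)[O:5]1`, two bonds have to be made, C3-N1 and O5-C7, while C3-N4 drops to a single bond and N1-C7 drops to a double bond. As drawn, from left to right, this step is a 1,3-dipolar cycloaddition of a nitrone to a nitrile. The left side holds two molecules. In the nitrone `[CH2:3]=[N+:4]([O-:5])CC(=O)OC`, C3 is a methylene end joined by a double bond to N4, which carries a formal positive charge, and O5 is joined to N4 by a single bond and carries a formal negative charge. The third substituent on N4 is a methylene group bearing a methyl ester. In the nitrile `COC[C:7]#[N:1]`, N1 is the terminal atom of a triple bond to C7, and C7 carries a methoxymethyl group. The right side holds one molecule, `COC[C:7]1=[N:1][CH2:3][N:4](CC(=O)OC)[O:5]1`, with a five-membered ring made of three atoms from the nitrone and two from the nitrile. In this ring, C3 is a methylene group between N1 and N4, and C7 bears the methoxymethyl group and is bonded to O5. The ester-bearing substituent stands on N4, which now has three single bonds and no formal charge. O5 has two single bonds and is likewise uncharged. The one double bond of the ring is N1-C7. Only the level of the energy changes: the geometries are those of B3LYP-D3(BJ)/def2-SVP; each reaction energy is taken between the separate, relaxed molecules of the two sides; electronic energies in the gas phase are used throughout. This step's reaction energy is -24.0 kcal/mol at B3LYP/def2-SVP and -32.0 kcal/mol at B3LYP-D3(BJ)/def2-SVP: the reaction energy shifts by -8.0 kcal/mol. Over 67 counted steps of this class, the shift has a median of -5.8 kcal/mol, eight of ten from -6.9 kcal/mol to -4.8 kcal/mol; this step, one of those counted, lies under that span. With a further step of this class in hand, its reaction energy at B3LYP/def2-SVP less 5.8 kcal/mol stands for the one at B3LYP-D3(BJ)/def2-SVP, with a margin of 1.1 kcal/mol (how far the span above reaches from its median); it is the shift's spread that the margin measures: how near either level comes to the true value is another matter. Applied to this step, the rule turns -24.0 kcal/mol into -29.8 kcal/mol (less 5.8 kcal/mol); at B3LYP-D3(BJ)/def2-SVP the calculation gives -32.0 kcal/mol; 2.2 kcal/mol apart, outside the margin.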